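`[CH2:7]=[O+:9][O-:6].CO/[CH:4]=[CH:1]/C=O>>CO[C@H:4]1[CH2:7][O:9][O:6][C@@H:1]1C=O`

`[CH2:7]=[O+:9][O-:6].O=C/[CH:1]=[CH:4]/c1ccco1>>O=C[C@@H:1]1[O:6][O:9][CH2:7][C@H:4]1c1ccco1`

Taken from left to right as drawn, each of the two reactions is a 1,3-dipolar cycloaddition of a carbonyl oxide to an alkene.

Both reactions have the same carbonyl oxide on the left-hand side, `[CH2:7]=[O+:9][O-:6]`: its methylene carbon C7 is double-bonded to the central oxygen O9, which bears the plus charge, and the end oxygen O6 bears the minus charge. Both alkene partners carry a formyl group on C1. The partner in the methoxy member is `CO/[CH:4]=[CH:1]/C=O`, and that in the 2-furyl member is `O=C/[CH:1]=[CH:4]/c1ccco1`. On the right-hand side each reaction has one molecule: `CO[C@H:4]1[CH2:7][O:9][O:6][C@@H:1]1C=O` for the methoxy member and `O=C[C@@H:1]1[O:6][O:9][CH2:7][C@H:4]1c1ccco1` for the 2-furyl member. Each contains a five-membered ring of C4, C7, O9, O6 and C1. In both reactions, two bonds form: C7-C4 and O6-C1. C7-O9 drops to a single bond, C4-C1 drops to a single bond, and the two formal charges are gone. The one group that is changed stands on C4: a methoxy group, joined through its oxygen, in the methoxy member, and a 2-furyl group, joined through a carbon of the furan ring, in the 2-furyl member. On the left-hand side C4 is an alkene carbon; on the right-hand side it is a ring carbon bonded to C7 and C1. On each side, then, the group stands directly on an atom whose bonds change.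

Lower means more negative or less positive, and a lower member is named only where the two differ by more than 1.0 kcal/mol; the reaction energies compared are electronic ones, for the gas phase; at neither level is a structure relaxed again: reactants and products stand as optimised at B3LYP-D3(BJ)/def2-SVP; either member's reaction energy is a difference between the separate, relaxed molecules of the two sides: right-hand side less left-hand side.

At B3LYP-D3(BJ)/def2-SVP the reaction energy of the methoxy member is -55.3 kcal/mol and that of the 2-furyl member -56.6 kcal/mol; the difference comes to 1.3 kcal/mol, and the lower value belongs to the 2-furyl member.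

At ωB97M-V/def2-TZVP, -61.0 kcal/mol is computed as the reaction energy of the methoxy member, -63.6 kcal/mol as that of the 2-furyl member: a difference of 2.6 kcal/mol, and the 2-furyl member lies lower.

The difference, the 2-furyl member's reaction energy less the methoxy member's, is what a formal exchange would cost or give: the 2-furyl member's reaction forwards together with the methoxy member's backwards.

The step from B3LYP-D3(BJ)/def2-SVP to ωB97M-V/def2-TZVP changes the reaction energy of the methoxy member by -5.7 kcal/mol and that of the 2-furyl member by -7.0 kcal/mol; that takes the difference from -1.3 kcal/mol to -2.6 kcal/mol: a change of 1.3 kcal/mol.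

For this class the count runs over 196 pairs, which draw on 175 reactions: by size, reaction energies shift by 4.2 kcal/mol in the median and differences change by 0.9 kcal/mol; eight in ten differences change by no more than 1.5 kcal/mol; a lower member can be named at B3LYP-D3(BJ)/def2-SVP in 136 pairs: at ωB97M-V/def2-TZVP the same member is lower in 116, the other in none, and the call is too close in 20; this pair was itself counted for the class.

Looking ahead to the next pair of this class, take the difference at ωB97M-V/def2-TZVP to be its value at B3LYP-D3(BJ)/def2-SVP: within 1.5 kcal/mol of that value eight times out of ten; the lower member stays the lower in 116 of 136 pairs that can be ranked; a difference changes by 0.9 kcal/mol in the median, a reaction energy on its own shifts by 4.2 kcal/mol: at least twice as much; the accuracy of either level is not what these counts test.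

In this pair the difference changes by 1.3 kcal/mol, within the rule's 1.5 kcal/mol; the 2-furyl member stays the lower member, at B3LYP-D3(BJ)/def2-SVP and at ωB97M-V/def2-TZVP.

How often such an estimate holds was counted on some computed cases of the class; for further cases it may hold less often.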